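`O=[C:2]([CH:4]=[N+:3]=[N-:9])[CH2:7]Oc1ccccc1>>[N:9]#[N:3].O=[C:2]=[CH:4][CH2:7]Oc1ccccc1`

`O=[C:2]([CH:4]=[N+:3]=[N-:9])[CH2:7]C1OCCO1>>[N:9]#[N:3].O=[C:2]=[CH:4][CH2:7]C1OCCO1`

Read from left to right, both reactions drawn here are of one class: each is a Wolff rearrangement.

Notes to self: the core is the same in the phenoxy member and the 1,3-dioxolan-2-yl member. Each reactant is a diazo ketone. The carbonyl carbon C2 carries its oxygen and has two carbon neighbours: C4, the diazo carbon, which bears one hydrogen and the nitrogen chain N3 and N9, and C7, a methylene carbon. The bond changes are identical in both members. C7-C4 forms, C7-C2 breaks and C4-N3 breaks, while C2-C4 rises to a double bond and N3-N9 to a triple bond. Read off the drawing, C7 shifts from C2 over to C4 and the nitrogen pair departs.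

The one thing changed is the group on C7, which sits directly on an atom that gains one bond and gives up another. In the phenoxy member, C7 carries an oxygen, and that oxygen bears a benzene ring. In the 1,3-dioxolan-2-yl member, C7 carries a ring carbon instead. That ring has five atoms, and two oxygens flank the attachment carbon.

Both members give dinitrogen, from N3 and N9, plus a ketene: C2 is double-bonded to its oxygen and to C4, and C4 carries one hydrogen and C7 with its group.

Either member's barrier starts from the reactant at its lowest located minimum; at 1.0 kcal/mol or less a gap counts as too close to call; no structure is optimised anew for the other kind of energy: geometries and harmonic frequencies are those of B3LYP-D3(BJ)/def2-SVP; all barriers here come from one level, B3LYP-D3(BJ)/def2-SVP, in the gas phase; zero-point-corrected means that the zero-point energy of the harmonic vibrations is added to the electronic energy.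

For the phenoxy member the barrier in electronic energy is 47.3 kcal/mol, for the 1,3-dioxolan-2-yl member it is 44.4 kcal/mol; the 1,3-dioxolan-2-yl member's is the lower by 2.9 kcal/mol.

In the zero-point-corrected energy, the phenoxy member has a barrier of 43.7 kcal/mol and the 1,3-dioxolan-2-yl member one of 40.4 kcal/mol, a gap of 3.3 kcal/mol with the 1,3-dioxolan-2-yl member as the lower.

Going from electronic energy to the zero-point-corrected energy, the barrier of the phenoxy member moves by -3.6 kcal/mol, that of the 1,3-dioxolan-2-yl member by -4.0 kcal/mol; the 1,3-dioxolan-2-yl member's barrier less the phenoxy member's makes a gap of -2.9 kcal/mol before the change and of -3.3 kcal/mol after, a move of 0.4 kcal/mol.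

Among 135 counted pairs that 108 reactions of the class form, the sizes of the moves have these medians: 3.7 kcal/mol for a barrier, 0.2 kcal/mol for a gap; for eight of ten gaps the move is 0.4 kcal/mol or less; among the 64 pairs with a called gap in electronic energy the order is the same in the zero-point-corrected energy for 54, the other way round for none and too close to call for 10; this pair is one of those counted.

Where a further pair of the class comes in, the gap in the zero-point-corrected energy is estimated as the gap in electronic energy, plus or minus 0.4 kcal/mol in eight cases of ten; the barriers themselves move at least twice as far: 3.7 kcal/mol in the median against 0.2 kcal/mol; these numbers leave aside how near the harmonic treatment comes to the truth.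

Worked on this pair: a move of 0.4 kcal/mol, within the 0.4 kcal/mol that eight of ten keep; the pair's order holds: the 1,3-dioxolan-2-yl member has the lower barrier in electronic energy and in the zero-point-corrected energy.

How often such an estimate holds was counted on some computed cases of the class; for further cases it may hold less often.

Outside that comparison, on the same geometries, the more reliable ωB97M-V/def2-TZVP gives electronic barriers of 39.7 kcal/mol for the phenoxy member and 32.4 kcal/mol for the 1,3-dioxolan-2-yl member.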